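`CO[C:7](=O)[C@@:4]1(C)[CH:8]=[CH:1][CH:6]=[C:2]1OC(C)C>>CO[C:7](=O)[C@@H:8]1[C:4](C)=[C:2](OC(C)C)[CH:6]=[CH:1]1`

`COC(=O)C[C:2]1=[CH:6][CH:1]=[CH:8][C@:4]1(C)[C:7](=O)OC>>COC(=O)C[C:2]1=[C:4](C)[C@@H:8]([C:7](=O)OC)[CH:1]=[CH:6]1`

Read from left to right, both reactions drawn here are of one class: each is a [1,5]-sigmatropic shift of an acyl group around a cyclopentadiene ring.

The same five-membered carbon ring carries the shift in the isopropoxy member and in the (methoxycarbonyl)methyl member, with two ring double bonds and one saturated ring carbon. That saturated carbon, C4, bears a methyl group and a methoxycarbonyl group, whose carbonyl carbon is C7. Going round the ring from C4, the atoms run C8, C1, C6 and C2, with double bonds at C8-C1 and C6-C2, and C2 closes the ring to C4. In the same step, C7-C8 forms and C7-C4 breaks: the methoxycarbonyl group passes from C4 to the neighbouring ring carbon C8. C8-C1 drops to a single bond, as does C6-C2, while C4-C2 rises to a double bond and C1-C6 rises to a double bond. One group is changed, the one on C2: an isopropoxy group, bonded through oxygen, in the isopropoxy member, and a (methoxycarbonyl)methyl group, bonded through its methylene carbon, in the (methoxycarbonyl)methyl member. Neither C7-C8 nor C7-C4 ends on C2: the changed group sits on the ring atom next to C4, the atom that loses C7, and two ring bonds from C8 by way of C4. Each product is again a cyclopentadiene, its saturated ring carbon now C8, which holds the methoxycarbonyl group and a hydrogen, with the methyl group on C4 and the changed group on C2.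

The two barriers have one kind of zero: the reactant at its lowest located minimum; the kind of energy and the medium stay the same throughout: electronic energy, in the gas phase; no lower barrier is named where the two lie within 1.0 kcal/mol; both levels are asked on one set of geometries, optimised at B3LYP-D3(BJ)/def2-SVP. The isopropoxy member's barrier stands at 29.0 kcal/mol and the (methoxycarbonyl)methyl member's at 27.1 kcal/mol at B3LYP/def2-SVP; the (methoxycarbonyl)methyl member's is the lower by 1.9 kcal/mol. At B3LYP-D3(BJ)/def2-SVP one finds a barrier of 29.6 kcal/mol for the isopropoxy member and of 28.6 kcal/mol for the (methoxycarbonyl)methyl member; with 1.0 kcal/mol between the two, the barriers are too close to call. The isopropoxy member's barrier moves by +0.6 kcal/mol from B3LYP/def2-SVP to B3LYP-D3(BJ)/def2-SVP, the (methoxycarbonyl)methyl member's by +1.5 kcal/mol; taken as the (methoxycarbonyl)methyl member's barrier less the isopropoxy member's, the gap is -1.9 kcal/mol at B3LYP/def2-SVP and -1.0 kcal/mol at B3LYP-D3(BJ)/def2-SVP, a move of 0.9 kcal/mol. For the 155 pairs counted in this class, which 129 reactions make up, by size, the median move is 0.6 kcal/mol for a barrier and 0.3 kcal/mol for a gap, and eight gaps of ten move by 0.6 kcal/mol or less; where the gap is called at B3LYP/def2-SVP, in 65 pairs, the order holds at B3LYP-D3(BJ)/def2-SVP in 56, turns in none and is too close to call in 9; this pair is among those counted. Where a further pair of the class comes in, take the gap at B3LYP/def2-SVP as the estimate of the gap at B3LYP-D3(BJ)/def2-SVP, usually to within 0.6 kcal/mol; against a gap's 0.3 kcal/mol, a barrier's own median move is 0.6 kcal/mol: twice as much or more; the 0.6 kcal/mol comes from the spread of the gaps' moves and holds nothing of the error of either level. For this pair the gap's move is 0.9 kcal/mol: beyond the 0.6 kcal/mol of eight in ten; the pair's order, called at B3LYP/def2-SVP, comes too close to call at B3LYP-D3(BJ)/def2-SVP.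

How often such an estimate holds was counted on some computed cases of the class; for further cases it may hold less often.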